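`CC[C@H]1[C@H](C=O)[C@H:5]2[CH:1]=[CH:9][C@@H:3]1[C:6](=O)[O:2]2`

Two bonds have to break: C3-C6 and C5-O2. C3 and C5 are the bridgeheads of the bicycle. Between them run C9 and C1 with their double bond, C6 and O2 with the carbonyl on C6, and two saturated carbons, the one on C3 bearing the ethyl group and the one on C5 bearing the aldehyde group. The step as drawn: `CC[C@H]1[C@H](C=O)[C@H:5]2[CH:1]=[CH:9][C@@H:3]1[C:6](=O)[O:2]2>>O=[C:6]=[O:2].CC[C@H]1[C@H](C=O)[CH:5]=[CH:1][CH:9]=[CH:3]1`. As drawn, from left to right, this step is a retro-Diels-Alder loss of carbon dioxide from the bicyclic adduct of a 2-pyrone and an alkene. On the product side, O2-C6 rises to a double bond, C3-C9 rises to a double bond, C1-C5 rises to a double bond, and C9-C1 drops to a single bond. What stays is a six-membered ring with two double bonds, `CC[C@@H]1C=CC=C[C@H]1C=O`, beside carbon dioxide, `O=C=O`.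

How high is the climb to the saddle point between these two sides? And when somebody quotes the barrier, which kind of energy is meant, and counted from where?

Unless something else is named, barriers are counted from the reactant at its lowest located minimum and given in electronic energy, in the gas phase, at ωB97M-V/def2-TZVP//B3LYP-D3(BJ)/def2-SVP. Start with the bare electronic energy, where the saddle point has a barrier of 38.6 kcal/mol above the reactant at its lowest located minimum, in electronic energy at ωB97M-V/def2-TZVP//B3LYP-D3(BJ)/def2-SVP in the gas phase. Zero-point energy goes in next, giving a barrier of 36.0 kcal/mol above the reactant at its lowest located minimum, in electronic energy with zero-point energy at ωB97M-V/def2-TZVP//B3LYP-D3(BJ)/def2-SVP in the gas phase. For enthalpy the calculation has a barrier of 36.4 kcal/mol above the reactant at its lowest located minimum, in enthalpy at ωB97M-V/def2-TZVP//B3LYP-D3(BJ)/def2-SVP in the gas phase. Free energy in the harmonic treatment comes to a barrier of 35.7 kcal/mol above the reactant at its lowest located minimum, in free energy (harmonic, 1 atm) at ωB97M-V/def2-TZVP//B3LYP-D3(BJ)/def2-SVP in the gas phase.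

The treatment of low modes after Grimme places each vibration's entropy between that of a harmonic oscillator and that of a free rotor, the softer the vibration the closer to the rotor, and leaves zero-point energy and enthalpy harmonic. With that treatment the step has a barrier of 35.7 kcal/mol above the reactant at its lowest located minimum, in free energy (low modes after Grimme, 1 atm) at ωB97M-V/def2-TZVP//B3LYP-D3(BJ)/def2-SVP in the gas phase.

The standard state is the last thing on my list of kinds. Harmonic modes on the new standard state give a barrier of 35.7 kcal/mol above the reactant at its lowest located minimum, in free energy (harmonic, 1 M) at ωB97M-V/def2-TZVP//B3LYP-D3(BJ)/def2-SVP in the gas phase. Low modes after Grimme on it give a barrier of 35.7 kcal/mol above the reactant at its lowest located minimum, in free energy (low modes after Grimme, 1 M) at ωB97M-V/def2-TZVP//B3LYP-D3(BJ)/def2-SVP in the gas phase.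

From where does the count start? A single molecule begins this path. The minimum at the reactant end of the path is a starting point of its own, and the calculation puts the saddle point at a barrier of 38.6 kcal/mol above the minimum at the reactant end of the path, in electronic energy at ωB97M-V/def2-TZVP//B3LYP-D3(BJ)/def2-SVP in the gas phase.

Where does the step lead? The step has a reaction energy that comes to -5.9 kcal/mol between the minima at the two ends of the path, in electronic energy at ωB97M-V/def2-TZVP//B3LYP-D3(BJ)/def2-SVP in the gas phase. The calculation reports a reaction energy that comes to -9.1 kcal/mol between the minima at the two ends of the path, in electronic energy at B3LYP-D3(BJ)/def2-SVP in the gas phase.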